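In `C[N-:6][N+:4]#[C:1]C(F)(F)F` a methyl group sits on N6, which carries the formal negative charge, and a trifluoromethyl group sits on C1, next to the formally positive N4. In `COCC[C:2]#[CH:7]` the triple bond stands at the end of the chain: C7 bears a hydrogen, and C2 bears a methoxyethyl chain.

What do these two molecules make of each other? The step as drawn is `C[N-:6][N+:4]#[C:1]C(F)(F)F.COCC[C:2]#[CH:7]>>COCC[c:2]1[c:1](C(F)(F)F)[n:4][n:6](C)[cH:7]1`. As drawn, from left to right, this step is a 1,3-dipolar cycloaddition of a nitrile imine to an alkyne. Two bonds form, C1-C2 and N6-C7. The carbon with the trifluoromethyl group thus meets the carbon with the chain, and the nitrogen with the methyl group meets the carbon with the hydrogen. The product is a ring of five atoms that keeps all three groups.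

Where do the energies of this step come from? The saddle point, with the reacting atoms in a ring of five atoms, and the minima on both sides were optimised at B3LYP-D3(BJ)/def2-SVP. Four further levels are single points on those geometries. Unless something else is named, barriers are counted from the separated molecules and given in electronic energy, in the gas phase, at B3LYP-D3(BJ)/def2-SVP.

What does each of the four levels do to the barrier? The first single point keeps the functional of the optimisation and takes another basis set. In the calculation, in electronic energy in the gas phase, the change from B3LYP-D3(BJ)/def2-SVP to B3LYP-D3(BJ)/6-31G(d)//B3LYP-D3(BJ)/def2-SVP lowers the barrier, counted from the separated molecules, by 1.4 kcal/mol. The second brings in another functional on that same basis set. Here, in electronic energy in the gas phase, the change from B3LYP-D3(BJ)/def2-SVP to M06-2X/6-31G(d)//B3LYP-D3(BJ)/def2-SVP raises the barrier, counted from the separated molecules, by 2.5 kcal/mol. The third keeps that second functional and takes a third basis set. For this one, in electronic energy in the gas phase, the change from B3LYP-D3(BJ)/def2-SVP to M06-2X/def2-TZVP//B3LYP-D3(BJ)/def2-SVP raises the barrier, counted from the separated molecules, by 6.8 kcal/mol. The fourth brings in a third functional on that third basis set. Finally, in electronic energy in the gas phase, the change from B3LYP-D3(BJ)/def2-SVP to PBE0-D3(BJ)/def2-TZVP//B3LYP-D3(BJ)/def2-SVP raises the barrier, counted from the separated molecules, by 3.1 kcal/mol.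

How high, then, is the barrier at each level? As computed, with the saddle point and the minima on both sides kept as optimised at B3LYP-D3(BJ)/def2-SVP, the barrier in electronic energy above the separated molecules in the gas phase comes to 4.8 kcal/mol at B3LYP-D3(BJ)/def2-SVP, 3.4 kcal/mol at B3LYP-D3(BJ)/6-31G(d), 7.3 kcal/mol at M06-2X/6-31G(d), 11.6 kcal/mol at M06-2X/def2-TZVP and 7.9 kcal/mol at PBE0-D3(BJ)/def2-TZVP.

What remains is the whole step from one side to the other: what does each level give for the reaction energy? Beginning with the level of the optimisation, the step has a reaction energy that comes to -117.7 kcal/mol in electronic energy between the separate, relaxed molecules of the two sides at B3LYP-D3(BJ)/def2-SVP in the gas phase. The first single point brings a reaction energy that comes to -117.5 kcal/mol in electronic energy between the separate, relaxed molecules of the two sides at B3LYP-D3(BJ)/6-31G(d)//B3LYP-D3(BJ)/def2-SVP in the gas phase. The second brings a reaction energy that comes to -123.5 kcal/mol in electronic energy between the separate, relaxed molecules of the two sides at M06-2X/6-31G(d)//B3LYP-D3(BJ)/def2-SVP in the gas phase. The third brings a reaction energy that comes to -114.6 kcal/mol in electronic energy between the separate, relaxed molecules of the two sides at M06-2X/def2-TZVP//B3LYP-D3(BJ)/def2-SVP in the gas phase. The fourth brings a reaction energy that comes to -119.5 kcal/mol in electronic energy between the separate, relaxed molecules of the two sides at PBE0-D3(BJ)/def2-TZVP//B3LYP-D3(BJ)/def2-SVP in the gas phase.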